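`CO[C:9]1=[CH:4][C@@H:8](OC(C)(C)C)[C:7]1=O`

A methoxy group sits on C9 and a tert-butoxy group on C8, each bound to its carbon through oxygen. C9 belongs to the ring double bond, and the other carbon of that double bond, C4, carries one hydrogen. C8 is the saturated neighbour of C4; it bears one hydrogen beside the tert-butoxy group and is a stereocentre as drawn. C7 is the carbonyl carbon and is bonded to both C8 and C9, which closes the ring. The reactant `CO[C:9]1=[CH:4][C@@H:8](OC(C)(C)C)[C:7]1=O` is a ketone in a four-membered carbocycle with one double bond in the ring.

The ring opens at one single bond: C7-C8 breaks. The remaining changes run along the chain of former ring atoms, in the order C7, C9, C4, C8. C7-C9 rises to a double bond, C9-C4 drops to a single bond, and C4-C8 rises to a double bond. The product `CO[C:9](/[CH:4]=[CH:8]/OC(C)(C)C)=[C:7]=O` is an open-chain ketene and an isomer of the reactant. C7 keeps its oxygen and is now the central carbon of the ketene unit, doubly bonded to that oxygen and to C9. The methoxy group stays on C9, which is also bonded to C4, so the terminal carbon of the ketene carries both the methoxy group and the alkenyl chain. C4 keeps its hydrogen. C8 keeps its hydrogen and the tert-butoxy group, and is now an alkene carbon, so the stereocentre of the reactant is gone. The new double bond is drawn trans, with C9 and the tert-butoxy oxygen on opposite sides of it.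

As drawn, this reaction is an electrocyclic ring opening of a cyclobutenone to a vinylketene; a card of that class is counted over 35 such reactions that we have computed ourselves, each with a path that joins its two ends; all of them are computed here along the path that forms the new stereogenic double bond in the (E) form, have a group bound through O, N, S or Se as their varied group, and have 12 to 16 non-hydrogen atoms in all. At ωB97M-V/def2-TZVP//B3LYP-D3(BJ)/def2-SVP in the gas phase, all energies are electronic; a barrier counts from the minimum at the reactant end of the path. On the card the middle eight tenths of the barriers run from 22.3 kcal/mol to 35.6 kcal/mol, around a median of 28.8 kcal/mol. With each member left out in turn, the median of the others misses its barrier by 4.4 kcal/mol on the mean and comes within two kcal/mol for 31% of them. The card's estimate for this reaction, made without it, comes to 28.9 kcal/mol. Its calculated barrier is 28.8 kcal/mol. Among the card's barriers this one lies inside the span that holds eight of ten. The estimate came out 0.1 kcal/mol too high, a miss smaller than the card's mean error of 4.4 kcal/mol. At the saddle point, C7-C8: between 2.11 Å and 2.20 Å in eight of ten of the card's reactions, 2.15 Å by the card's estimate, 2.18 Å in the calculation. As judged by how far its bonds have changed, the saddle point is late.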